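Let us start with what is drawn on the board. The dipole `[CH2:1]=[N+:6]=[N-:9]` has a methylene end, C1, then N6, then the terminal nitrogen N9. The alkene partner `[CH2:5]=[C:3](C)C(C)=O` has C3 bearing a methyl group and an acetyl group, while C5 is an unsubstituted methylene end. C1-C3 forms and N9-C5 forms, so a ring closes and we arrive at `CC(=O)[C:3]1(C)[CH2:1][N:6]=[N:9][CH2:5]1`, in which C3 carries four carbon neighbours. At the saddle point the reacting atoms make a ring of five atoms, with the enone s-trans.

How high is the climb, judged from the structures alone? The forecaster reasoned that the acetyl group pulls electron density out of the double bond and should ease attack by a nucleophilic dipole. It thought that the dipole carbon would rather go to the unsubstituted terminus, and it reasoned that this sense of addition should cost something extra. The forecaster argued that attack at a carbon with no hydrogen left should push the barrier up further. For the energy of reaction, the forecaster reasoned that trading two pi bonds for two sigma bonds should release a lot, and it expected the quaternary centre and the lost conjugation to take some back.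

Now we need a convention: unless something else is named, an energy here is an electronic energy at ωB97M-V/def2-TZVP on geometries from B3LYP-D3(BJ)/def2-SVP in the gas phase, and a barrier is counted from the separated molecules. For our saddle point the calculation gives a barrier in electronic energy above the separated molecules at ωB97M-V/def2-TZVP//B3LYP-D3(BJ)/def2-SVP in the gas phase that comes to 14.9 kcal/mol. On that barrier, the blind forecast of 15.5 kcal/mol for the barrier in electronic energy above the separated molecules at ωB97M-V/def2-TZVP//B3LYP-D3(BJ)/def2-SVP in the gas phase lies 0.6 kcal/mol over the calculated value and counts as a hit. The two sides of the step are separated by a reaction energy of -35.1 kcal/mol in electronic energy between the separate, relaxed molecules of the two sides at ωB97M-V/def2-TZVP//B3LYP-D3(BJ)/def2-SVP in the gas phase. The blind forecast of -35.0 kcal/mol for the reaction energy in electronic energy between the separate, relaxed molecules of the two sides at ωB97M-V/def2-TZVP//B3LYP-D3(BJ)/def2-SVP in the gas phase lies 0.1 kcal/mol over the calculated value and counts as a hit.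

We can also keep the same saddle point and change only the method: keeping the structures of the saddle point and of the minima on both sides as B3LYP-D3(BJ)/def2-SVP gave them, the barrier in electronic energy above the separated molecules in the gas phase is 11.5 kcal/mol at B3LYP-D3(BJ)/def2-SVP, 13.8 kcal/mol at B3LYP-D3(BJ)/def2-TZVP, 12.2 kcal/mol at M06-2X/6-31G(d), 14.6 kcal/mol at ωB97X-D/6-311+G(d,p) and 14.9 kcal/mol at ωB97M-V/def2-TZVP. Against the level of the geometry itself, going from B3LYP-D3(BJ)/def2-SVP to B3LYP-D3(BJ)/def2-TZVP//B3LYP-D3(BJ)/def2-SVP, in electronic energy in the gas phase, raises the barrier, counted from the separated molecules, by 2.3 kcal/mol. Next on the board, going from B3LYP-D3(BJ)/def2-SVP to M06-2X/6-31G(d)//B3LYP-D3(BJ)/def2-SVP, in electronic energy in the gas phase, moves the barrier, counted from the separated molecules, by 0.7 kcal/mol, which counts as about the same. And finally, going from B3LYP-D3(BJ)/def2-SVP to ωB97X-D/6-311+G(d,p)//B3LYP-D3(BJ)/def2-SVP, in electronic energy in the gas phase, raises the barrier, counted from the separated molecules, by 3.1 kcal/mol.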